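I read the drawing before anything else. The reactant `C[C@@H]1[C@H]([CH3:9])[C:2](=O)[NH:7]1` is a ring of four atoms. In it the carbonyl carbon C2 is bonded to the nitrogen N7, which carries one hydrogen. The ring carbon next to C2 bears the methyl carbon C9, and H9 is one of the hydrogens on C9. The other ring carbon, next to N7, bears a second methyl group. The product is `C[C@H]([C@H]1[C:2](=O)[CH2:9]1)[NH2:7]`.

Which bonds have to change? N7-C2 breaks, so the old ring opens. C9-H9 breaks. N7-H9 forms, which gives a primary amine. C2-C9 forms, so a ring of three atoms closes around the carbonyl carbon. The four reacting atoms C2, N7, H9 and C9 make a ring of four at the saddle point.

What would one expect from this alone? The forecaster reasoned that the nitrogen lone pair is shared with the carbonyl group and that this stabilisation would have to be given up. The forecaster argued that an unactivated methyl carbon should make a poor place for the electrons left when its hydrogen goes. It thought the small carbonyl ring of the product would lie above the reactant in energy. The forecaster therefore expected a very high barrier. The forecaster pictured the stretching of the amide bond as the driving distortion and expected that bond to be greatly lengthened. It reasoned that the closure of the small ring should be the less developed change.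

The energies at ωB97X-D3/def2-TZVP are enthalpies in the gas phase, each side as the set optimised it: the energies and the saddle point come from the data set of Grambow, Pattanaik and Green, which checked that the motion of the imaginary mode fits the bonds that change and reports no path followed down from the saddle point. Ours, at B3LYP-D3(BJ)/def2-SVP on the set's geometries, are the bond orders (Wiberg, IAO basis), the IAO charges and any energy named at that level.

Now the geometry. The calculation gives C2-C9 at 2.24 Å and N7-H9 at 1.06 Å and C9-H9 at 2.02 Å and N7-C2 at 1.59 Å at the transition state. For reference I set beside them N7-C2 measuring 1.36 Å in the reactant and C2-C9 measuring 1.47 Å in the product. On the amide bond: the blind forecast of 1.95 Å for N7-C2 at the transition state is 0.36 Å longer than the calculated value. On the new carbon-carbon contact: the forecast of 2.15 Å for C2-C9 is 0.09 Å shorter than the calculated value and counts as a hit.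

How far has each bond come? On the two bonds to carbon C2: N7-C2 stands at 39% of its change in bond order, and C2-C9 stands at 14% of its change in bond order. On this pair: the blind forecast that N7-C2 would be further along than C2-C9 at the transition state holds: at the transition state, C2-C9 is less advanced than N7-C2. On the two bonds to hydrogen: C9-H9 stands at 84% of its change in bond order at the transition state, and N7-H9 stands at 76% of its change in bond order. I commit to the comparisons that the calculation supports: at the transition state, N7-C2 is less advanced than C9-H9, and N7-H9 is further along than C2-C9 at the transition state.

Where does the charge sit on the methyl carbon? The calculation gives -0.39 e on C9 in the reactant and -0.71 e on C9 at the transition state.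

Where does the saddle point stand overall? The calculation says that on average the four forming and breaking bonds stand at 53% of their change in bond order, and this is a central transition state.

Only now the energies. The calculation gives a barrier above the reactant that comes to 88.9 kcal/mol. On that height: the blind forecast of 75.0 kcal/mol for the barrier lies 13.9 kcal/mol under the calculated value. Comparing the two sides, the calculation gives a reaction energy of 38.7 kcal/mol. For the way back it gives a reverse barrier above the product that comes to 50.3 kcal/mol.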